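The structures in `CS[C:2](=[S:8])[O:5][CH2:1][CH2:4]C(=O)C(F)(F)F>>CS[C:2]([SH:8])=[O:5].O=C(C(F)(F)F)[CH:4]=[CH2:1]` place a methylthio group on C2, which also bears the doubly bonded sulfur S8 and the singly bonded oxygen O5. The step drawn here, read from left to right, is a Chugaev elimination. The reactant `CS[C:2](=[S:8])[O:5][CH2:1][CH2:4]C(=O)C(F)(F)F` is an open chain. O5 links C2 to C1, a methylene carbon with two hydrogens, and C1 is joined to C4, a second methylene carbon. One of the two hydrogens on C4 is H4. C4 also bears the carbonyl carbon of a ketone, and that carbonyl carbon carries a trifluoromethyl group. The carbon that gives up H4 therefore stands directly next to the ketone carbonyl, whereas C1 bears nothing but O5, C4 and its two hydrogens. Along the chain, S8 and H4 are separated by C2, O5, C1 and C4. At the saddle point these six reacting atoms form a ring, and the ketone carbonyl is s-cis to the forming C4-C1 double bond. The product side holds two molecules. H4-C4 breaks and H4-S8 forms, and C2-S8 drops to a single bond while O5-C2 rises to a double bond. In `CS[C:2](=[O:5])[SH:8]`, S8 is now a thiol sulfur bearing the former H4, and O5 is a carbonyl oxygen on C2, which keeps its methylthio group. C1-O5 breaks and C4-C1 rises to a double bond. This gives the vinyl ketone `[CH2:1]=[CH:4]C(=O)C(F)(F)F`, with C1 as its methylene end. Counted from the reactant at its lowest located minimum: electronic energies, gas phase, geometries from B3LYP-D3(BJ)/def2-SVP throughout. Between B3LYP-D3(BJ)/def2-SVP and B3LYP-D3(BJ)/def2-TZVP this step's barrier moves by -1.5 kcal/mol: from 33.5 kcal/mol to 32.0 kcal/mol. That move has a median of -1.6 kcal/mol in its class (73 steps computed alike) and runs from -2.3 kcal/mol to -0.9 kcal/mol in eight of ten: this step lies inside that span. In eight of ten or more of these steps the class's median, added to the barrier at B3LYP-D3(BJ)/def2-SVP, gave the barrier at B3LYP-D3(BJ)/def2-TZVP to within 0.7 kcal/mol: on a next step of the class computed alike allow for that much. On this step itself 33.5 kcal/mol with the median added gives 31.9 kcal/mol, 0.1 kcal/mol from the 32.0 kcal/mol at B3LYP-D3(BJ)/def2-TZVP: within that allowance; without the median added the miss is 1.5 kcal/mol; this step is itself among the 73 steps counted.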